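This case begins at the reactant end of the path, with the reaction as drawn: `C[C:5]#[N+:2][O-:6].CC[C:7]#[C:8]C(=O)OC>>CC[c:7]1[c:5](C)[n:2][o:6][c:8]1C(=O)OC`. As drawn, from left to right, this step is a 1,3-dipolar cycloaddition of a nitrile oxide to an alkyne.

Take the nitrile oxide, `C[C:5]#[N+:2][O-:6]`, on its own. C5 carries the methyl group and is joined by a triple bond to N2, which bears a formal positive charge. N2 is joined in turn to O6, which bears a formal negative charge. The alkyne, `CC[C:7]#[C:8]C(=O)OC`, has its triple bond between C7 and C8; C7 carries the ethyl group and C8 carries the ester group. In the drawn product, `CC[c:7]1[c:5](C)[n:2][o:6][c:8]1C(=O)OC`, these atoms stand in a five-membered ring that runs C5, N2, O6, C8, C7 and back to C5, and each of the three groups remains on its own carbon. Two bonds form, C5-C7 and O6-C8. Each joins an atom of the nitrile oxide to an atom of the alkyne: the carbon end of the nitrile oxide meets the carbon that bears the ethyl group, and its oxygen end meets the carbon that bears the ester group. N2-O6, C5-N2 and C7-C8 remain in the ring as links between the same atoms.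

The drawn structures state which atoms end up joined, and they leave three questions open. Where on the path does the transition state lie, and how high does it stand? How many stages does the path have? And do C5-C7 and O6-C8 change together or one after the other?

Answering these takes energies and bond orders along the path. What follows is electronic energy at B3LYP-D3(BJ)/def2-SVP in the gas phase wherever nothing else is named, with each barrier counted from the complex of the two partners. For the bonds, the bond orders are of Wiberg's kind, in the IAO basis and the charges are IAO charges.

What there is to look at in the molecule is the pair of contacts between the atoms that the ring will join, C5 with C7 and O6 with C8. 3% into the stretch of the path in which the bonds change, the electronic energy at B3LYP-D3(BJ)/def2-SVP in the gas phase stands at 15.6 kcal/mol above the complex of the two partners; C5-C7 is 2.48 Å long (bond order 0.09), O6-C8 is 2.55 Å long (0.06).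

Where, then, is the transition state? The transition state lies at 24% of the stretch of the path in which the bonds change. Judged by how far the bond changes have come, the transition state is early. In the calculation, the climb to that transition state comes out as a barrier in electronic energy above the complex of the two partners at B3LYP-D3(BJ)/def2-SVP in the gas phase that comes to 19.6 kcal/mol. Beside it stands a barrier in electronic energy above the complex of the two partners at ωB97M-V/def2-TZVP//B3LYP-D3(BJ)/def2-SVP in the gas phase that comes to 21.6 kcal/mol.

The same two contacts are the place to look at the next point. 26% into the stretch of the path in which the bonds change, the electronic energy at B3LYP-D3(BJ)/def2-SVP in the gas phase stands at 19.6 kcal/mol above the complex of the two partners; C5-C7 is 2.16 Å long (bond order 0.30), O6-C8 is 2.37 Å long (0.19). The point at 26% of that stretch is not the path's end: its energy stands 93.0 kcal/mol above the minimum at the product end of the path. The calculation gives the step a reaction energy of -73.4 kcal/mol in electronic energy between the minima at the two ends of the path at B3LYP-D3(BJ)/def2-SVP in the gas phase.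

Does the path pass through one stage or several? The path has a single stage. And how do the two new bonds stand to each other in time? Along the path C5-C7 changes before O6-C8. C5-C7 is half changed at 43% of the stretch of the path in which the bonds change, and O6-C8 is half changed at 59% of that stretch.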